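`CC(C)C[C:6]1=[C:10](C)[CH2:1][CH:11]=[CH:2][CH2:5]1>>CC(C)C[c:6]1[c:10](C)[cH:1][cH:11][cH:2][cH:5]1.[H][H]`

`C[C:10]1=[C:6](c2c(F)c(F)c(F)c(F)c2F)[CH2:5][CH:2]=[CH:11][CH2:1]1>>C[c:10]1[c:6](-c2c(F)c(F)c(F)c(F)c2F)[cH:5][cH:2][cH:11][cH:1]1.[H][H]`

The two reactions shown share their class: either one, taken from left to right as drawn, is a loss of dihydrogen from a cyclohexa-1,4-diene to an arene.

One group separates the two reactions: C6 carries an isobutyl group in the isobutyl member and a pentafluorophenyl group in the pentafluorophenyl member. On the left-hand side of each reaction stands one molecule, a six-membered carbon ring with the double bonds C6-C10 and C11-C2, a methyl group on C10, and two ring methylene carbons, C1 and C5. On the right-hand side stand two molecules: the arene, with its substituents on C6 and C10, and dihydrogen.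

In both reactions the right-hand side has one bond that the left-hand side lacks, H5-H1, which joins a hydrogen from C5 to a hydrogen from C1. C5-H5 and C1-H1 are lost. Within the ring, C5-C6, C5-C2, C10-C1 and C1-C11, single bonds on the left, gain double-bond character, and C6-C10 and C11-C2, double bonds on the left, become bonds of the arene ring.

The changed group stands on C6 on both sides. C6 bears neither of the two hydrogens of the new bond: it is next to C5, one of the two carbons whose bonds to hydrogen break, and two ring bonds from C1, by way of C10. C6 is itself an end of C5-C6 and of C6-C10. On the right-hand side the group stands on an arene carbon, with C10 and its methyl group on one side and C5, now bearing one hydrogen, on the other.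

For both members the reaction energy is taken between the separate, relaxed molecules of the two sides, right-hand side less left-hand side; the structures of reactants and products were optimised once, at B3LYP-D3(BJ)/def2-SVP, and both levels use them; two reaction energies within 1.0 kcal/mol of each other are too close to call; otherwise the more negative one is named as the lower; the four reaction energies are electronic energies, computed for the gas phase.

Taken at M06-2X/def2-TZVP, the reaction energy is -0.6 kcal/mol in the isobutyl member's case and 1.2 kcal/mol in the pentafluorophenyl member's, so that the isobutyl member lies 1.8 kcal/mol lower.

The isobutyl member has a reaction energy of 0.8 kcal/mol at ωB97M-V/def2-TZVP, the pentafluorophenyl member one of 2.6 kcal/mol; the difference comes to 1.8 kcal/mol, and the lower value belongs to the isobutyl member.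

The pentafluorophenyl member's reaction energy less the isobutyl member's equals the energy of an exchange on paper, in which the pentafluorophenyl member's reaction runs forwards and the isobutyl member's backwards.

As the level changes, the isobutyl member's reaction energy shifts by +1.4 kcal/mol, the pentafluorophenyl member's by +1.4 kcal/mol; the difference is +1.8 kcal/mol both times: unchanged to the tenth.

For this class the count runs over 107 pairs, which draw on 71 reactions: a reaction energy shifts by 1.5 kcal/mol in the median, a difference by 0.1 kcal/mol (sizes only); eight in ten differences change by 0.2 kcal/mol at most; for the 45 pairs that can be ranked at M06-2X/def2-TZVP, the ranking at ωB97M-V/def2-TZVP is the same in 43, reversed in none and too close to call in 2; this pair is one of the pairs counted for the class.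

For one more pair from the class, estimate the difference at ωB97M-V/def2-TZVP by the one at M06-2X/def2-TZVP; eight times out of ten the two lie within 0.2 kcal/mol; the lower member stays the lower in 43 of 45 pairs that can be ranked; one reaction energy alone shifts by 1.5 kcal/mol in the median, at least double the 0.1 kcal/mol of a difference; the 0.2 kcal/mol reflects how the differences scatter, not how accurate either level is.

In this pair the difference is the same to the tenth at both settings, within the rule's 0.2 kcal/mol; at M06-2X/def2-TZVP as at ωB97M-V/def2-TZVP, the lower reaction energy belongs to the isobutyl member.

How often such an estimate holds was counted on some computed cases of the class; for further cases it may hold less often.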